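I begin with what the forecaster could see. It had the two drawn molecules, the list of bonds that change, and the question. It had no energy, no length and no bond order from any calculation.

Let me set the pieces out for myself. The reaction is `CCOC(=O)[C:6]#[N+:2][O-:9].COC[CH:4]=[CH2:8]>>CCOC(=O)[C:6]1=[N:2][O:9][CH2:8][C@H:4]1COC`. To name the two sides, partner A is `CCOC(=O)[C:6]#[N+:2][O-:9]`, which bears N2, C6 and O9, and partner B is `[CH2:8]=[CH:4]COC`, which bears C4 and C8. C6 carries the ester group and is joined to N2, which is joined to O9. C4 carries the methoxymethyl group, and C8 is the methylene end of the alkene. C6-C4 forms. O9-C8 forms. The atoms C6, N2, O9, C8 and C4 then make up the ring of the product.

Now the forecaster's line of thought. The forecaster pictured both new bonds being made in one transition state. It reasoned that the ester group pulls electron density from the dipole, that C6 should therefore be the electrophilic end, and that the alkene should pair well with it. On the barrier, the forecaster reasoned that the substituent on C4 would sit next to the larger end of the dipole and that this would add something to the climb. For the geometry, the forecaster expected both forming bonds to be long at the saddle point. It thought that C6 would push its bond forward while the substituent at C4 would push it back. The carbon-carbon contact should then be the shorter of the two, in the forecaster's view. The forecaster reasoned that a large release of energy and long forming bonds should place the transition state early.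

I go to the calculation, geometry at the start. At the optimised saddle point I find a C6-C4 distance of 2.18 Å at the transition state. On that contact, the forecast of 2.18 Å for C6-C4 was exactly right, which counts as a hit. The other contact comes next, and the same structure has an O9-C8 distance of 2.37 Å. The forecast of 2.30 Å for O9-C8 was 0.07 Å too short, which counts as a hit.

How far have the bonds come? I need a definition here: by bond order is meant the Wiberg bond order in the IAO basis, by charge the IAO charge, at B3LYP-D3(BJ)/def2-SVP. With that fixed, C6-C4 stands at 31% of its change in bond order at the transition state, and O9-C8 stands at 24% of its change in bond order. I also note that on average the two forming bonds stand at 27% of their change in bond order. As to where the saddle point lies, the blind forecast that the transition state would be early holds: this is an early transition state.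

What does the whole step release? I need a convention for energies: what follows is electronic energy at PBE0-D3(BJ)/def2-TZVP on geometries from B3LYP-D3(BJ)/def2-SVP in the gas phase wherever nothing else is named, with each barrier counted from the separated molecules. The ring closure comes with a -50.7 kcal/mol reaction energy in electronic energy between the separate, relaxed molecules of the two sides at PBE0-D3(BJ)/def2-TZVP//B3LYP-D3(BJ)/def2-SVP in the gas phase.

One question is left, the height of the climb. The computed path has a 9.2 kcal/mol barrier in electronic energy above the separated molecules at PBE0-D3(BJ)/def2-TZVP//B3LYP-D3(BJ)/def2-SVP in the gas phase. Set against this number, the blind forecast of 12.0 kcal/mol for the barrier in electronic energy above the separated molecules at PBE0-D3(BJ)/def2-TZVP//B3LYP-D3(BJ)/def2-SVP in the gas phase was 2.8 kcal/mol too high.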